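The question: how high is the barrier of the step `C[NH:7][O:3][CH:2](C)O>>C[N@@H+:7]([O-:3])[C@H:2](C)O` in two kinds of calculation, where does this step stand among its like, and what is to be allowed for on a next one? As drawn, the reactant `C[NH:7][O:3][CH:2](C)O` is an open chain in which O3 stands between N7 and C2; N7 bears a methyl group and one hydrogen, and C2 bears a methyl group, a hydroxyl group and one hydrogen.

Sorted by what happens to the bonds, this step stands with steps that start from one molecule, from two public data sets, recomputed alike, in which likewise a carbon-nitrogen bond forms and a carbon-oxygen bond breaks. Membership goes by the changing bonds and by which of them share an atom, not by what else the molecule bears; the largest member has 10 non-hydrogen atoms.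

Neither side of the step has a ring, and the reactant carries no formal charge. C2 is the one carbon of the chain with two oxygen atoms on it, O3 and the hydroxyl oxygen. Two bonds change in the same step: C2-O3 breaks and C2-N7 forms, and C2 passes from O3 to the atom next to it. The product `C[C@H:2](O)[N@@H+:7](C)[O-:3]` has the new C2-N7 bond. N7 now bears four substituents and a formal positive charge; O3, with N7 as its one neighbour, bears a formal negative charge; and C2 has N7 where O3 stood. Both C2 and N7 are drawn as stereocentres in the product.

The geometries come from B3LYP-D3(BJ)/def2-SVP; the barriers, electronic energies in the gas phase, count from the minimum at the reactant end of the path. Between B3LYP-D3(BJ)/def2-SVP and ωB97M-V/def2-TZVP this step's barrier moves by +0.7 kcal/mol: from 70.2 kcal/mol to 70.9 kcal/mol. That move has a median of -0.6 kcal/mol in its class (120 steps computed alike) and runs from -2.1 kcal/mol to +3.6 kcal/mol in eight of ten: this step lies inside that span. Here the allowance outweighs the class's median move, -0.6 kcal/mol; what carries over to a next step computed alike is the barrier at B3LYP-D3(BJ)/def2-SVP plus the class's median, with an allowance of 4.2 kcal/mol, as an estimate of the barrier at ωB97M-V/def2-TZVP: the sum lay that near in eight of ten or more of the steps counted. Taken as it is, this step's barrier at B3LYP-D3(BJ)/def2-SVP misses the one at ωB97M-V/def2-TZVP by 0.7 kcal/mol; the sum with the median, 69.6 kcal/mol, is 1.3 kcal/mol off, within the allowance; for this one step adding the median widens the miss. The 120 steps counted include this step.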